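The forecaster's first thought on seeing `O=C1CO[C@H]2C[C@@H]12` and `C[C@@H]1[C-]=[O+]CC1=O` was about direction. The forecaster reasoned that this step would be the reverse of a carbene inserting into a carbon-hydrogen bond. The forecaster held that the insertion would cost almost nothing. It reasoned that the step as written should therefore have a barrier close to its reaction energy, and that the transition state should be late.

I slow down and read the drawing myself. The labelled reaction is `O=C1C[O:5][C@@H:4]2[C@H]1[CH2:3]2>>O=C1C[O+:5]=[C-:4][C@H]1[CH3:3]`. C4 carries H4 and sits next to O5. C4 and C3 are two corners of the three-membered ring. C4-C3 breaks. C4-H4 breaks. C3-H4 forms. C3 ends as a methyl group. C4 is left with two neighbours and a formal negative charge, and O5 takes the formal positive charge. The reacting atoms H4, C3 and C4 make a ring of three atoms at the transition state. That much I can commit to.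

Back to the forecaster. The forecaster thought that the lone pair on O5 would make the divalent C4 affordable. It reasoned that opening the small ring would pay back only part of the lost carbon-carbon bond. The forecaster concluded that the barrier should be set by the cost of that bond plus the cost of the carbene. On geometry, the forecaster pictured a product-like saddle point. It expected C4-C3 to be stretched a long way, and it expected C4-H4 to be stretched with H4 still in transit toward C3.

Now the calculation. I start with geometry. The reactant minimum has a C4-H4 distance of 1.09 Å at the reactant end of the path and a C4-C3 distance of 1.49 Å. At the saddle point the calculation gives lengths of 1.38 Å for C3-H4 and 1.30 Å for C4-H4 and 1.93 Å for C4-C3 at the transition state. So where does H4 sit between its two carbons? The calculation says that C4-H4 at the transition state, 1.30 Å, is shorter than C3-H4, 1.38 Å.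

Next I ask how far the bonds have gone. A convention is needed: by bond order is meant the Wiberg bond order in the IAO basis, by charge the IAO charge, at B3LYP-D3(BJ)/def2-SVP. The calculation finds that the three forming and breaking bonds have made 43% of their change in bond order on average at the transition state. For the two breaking bonds, the bond order of C4-H4 at the transition state, 0.53, and that of C4-C3, 0.53, are about the same. For the oxygen side, the calculation gives an O5-C4 bond order of 1.15 at the transition state. As for the course of events, along the path the bonds change in one stage.

Now the energy. One more convention: energies are given in electronic energy at M06-2X/def2-TZVP//B3LYP-D3(BJ)/def2-SVP in the gas phase, unless something else is named, and a barrier is counted from the minimum at the reactant end of the path. The calculation gives a barrier of 61.8 kcal/mol in electronic energy above the minimum at the reactant end of the path at M06-2X/def2-TZVP//B3LYP-D3(BJ)/def2-SVP in the gas phase. For the whole step it gives a reaction energy of 36.1 kcal/mol in electronic energy between the minima at the two ends of the path at M06-2X/def2-TZVP//B3LYP-D3(BJ)/def2-SVP in the gas phase. At this level the barrier lies further above the reaction energy than the forecaster expected, so the insertion costs more than was guessed.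

I go through the guesses one at a time. On the height of the climb, the blind forecast of 58.0 kcal/mol for the barrier in electronic energy above the minimum at the reactant end of the path at M06-2X/def2-TZVP//B3LYP-D3(BJ)/def2-SVP in the gas phase came out 3.8 kcal/mol too low. On the place of the saddle point along the path, the blind forecast that the transition state would be late does not hold: the transition state is central. On the bond that releases the hydrogen, the blind forecast of 1.40 Å for C4-H4 at the transition state came out 0.10 Å too long, which counts as a hit. On the ring bond, the forecast of 2.20 Å for C4-C3 came out 0.27 Å too long.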